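Read off `Cc1cn[c:2]([O:8]/[CH:1]=[N:5]/C)nc1>>Cc1cn[c:2]([N:5](C)[CH:1]=[O:8])nc1`, the bond to be made is C2-N5 and the bond to be broken is C2-O8.

As drawn, from left to right, this step is a Chapman rearrangement.

What is the reactant? It is an imidate of formic acid, `C/[N:5]=[CH:1]/[O:8][c:2]1ncc(C)cn1`. C1 carries one hydrogen, a single bond to O8 and a double bond to N5, and N5 carries a methyl group.

What sits at C2? C2 is a ring carbon of a pyrimidine, a six-membered ring with two nitrogens. Both ring nitrogens are bonded directly to C2, which bears no hydrogen, and the ring carbon opposite C2 bears another methyl group.

What is the product? It is a formamide, `Cc1cn[c:2]([N:5](C)[CH:1]=[O:8])nc1`. N5 has three neighbours, each by a single bond: C2, C1 and its methyl carbon. O8 is bonded to C1 alone.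

What happens at C1? As drawn, O8-C1 rises to a double bond and C1-N5 drops to a single bond.

Barriers are heights above the reactant at its lowest located minimum; every barrier here is an electronic energy at B3LYP-D3(BJ)/def2-SVP; a solvent model enters by single points alone, on the geometries optimised in the gas phase. In the gas phase this step's barrier is 35.3 kcal/mol; in a conductor-like polarizable continuum model of acetonitrile it is 34.1 kcal/mol: a change of -1.2 kcal/mol. Among the steps counted for the class, 151 in all, the barrier shifts by a median of -2.1 kcal/mol, in eight of ten steps by -3.5 kcal/mol to -1.1 kcal/mol; this step belongs to those counted and lies within that span. When a further step of the class is taken up, its barrier in the gas phase less 2.1 kcal/mol stands for the one in the conductor-like model of acetonitrile, in most cases within 1.4 kcal/mol, the span's greatest distance from the median; such a margin leaves the continuum model's own error aside; with 1.4 kcal/mol of margin on 2.1 kcal/mol, eight cases of ten share the sign of the shift, while its size runs from -3.5 kcal/mol to -1.1 kcal/mol. On the present step 35.3 kcal/mol less 2.1 kcal/mol comes out at 33.2 kcal/mol; the calculation in the conductor-like model of acetonitrile gives 34.1 kcal/mol, and that leaves 0.9 kcal/mol, inside the margin; had nothing been taken off, 1.2 kcal/mol would lie between the two.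

How often such an estimate holds was counted on some computed cases of the class; for further cases it may hold less often.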